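Start with what sits on the five-membered ring at the left of `c1ccc([C:4]2=[CH:8][C:9](=[O:1])[C:5](=[O:6])[O:7]2)c(-c2ccncc2)c1>>c1ccc([C:4]([CH:8]=[C:9]=[O:1])=[O:7])c(-c2ccncc2)c1.[C-:5]#[O+:6]`. The ring atoms are C4, C8, C9, C5 and O7. C4 carries an aryl ring, and that aryl ring has a pyridyl group on the carbon next to the point of attachment. C8 carries one hydrogen. C9 carries the carbonyl oxygen O1, and C5 carries the carbonyl oxygen O6. C5 sits between C9 and the ring oxygen O7. The step drawn here, read from left to right, is a loss of carbon monoxide from a furan-2,3-dione to an alpha-oxoketene.

Two bonds break, O7-C5 and C5-C9, and C5 leaves with O6 as carbon monoxide. In what stays behind, O7-C4 rises to a double bond, C8-C4 drops to a single bond and C9-C8 rises to a double bond; in the carbon monoxide, C5-O6 rises to a triple bond.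

The forecaster reasoned that C5-C9 would be the weak link between two carbonyl carbons. It reasoned that O7-C5 would be harder to stretch early. From the structures one would then expect C5-C9 to lengthen first, with O7-C5 following behind. The forecaster concluded that the path would run in two stages. It judged that the transition state would sit near the middle of the path. It expected the aryl and pyridyl groups to help stabilise the charge at C4, which should keep the barrier within reach.

Now to the calculation: unless something else is named, an energy here is an electronic energy at B3LYP-D3(BJ)/def2-SVP in the gas phase, and a barrier is counted from the minimum at the reactant end of the path. Bond orders are Wiberg bond orders in the IAO basis and charges are IAO charges.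

Do the two ring bonds at C5 change together or one after the other? The blind forecast that C5-C9 would change before O7-C5 along the path does not hold: along the path C5-C9 lags behind O7-C5. Along the way, O7-C5 is half changed at 26% of the stretch of the path in which the bonds change, and C5-C9 is half changed at 43% of that stretch.

Where does the transition state lie? The transition state lies at 48% of that stretch. Look there at C5, the atom shared by both bonds: at 48% of the stretch of the path in which the bonds change the electronic energy at B3LYP-D3(BJ)/def2-SVP in the gas phase is 27.6 kcal/mol above the minimum at the reactant end of the path, with O7-C5 at 2.07 Å (bond order 0.25), C5-C9 at 2.07 Å (0.37). The blind forecast that the transition state would be central does not hold: judged by how far the bond changes have come, the transition state is late.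

The climb to this point comes to a barrier of 27.6 kcal/mol in electronic energy above the minimum at the reactant end of the path at B3LYP-D3(BJ)/def2-SVP in the gas phase. Beside it stands a barrier of 27.2 kcal/mol in electronic energy above the minimum at the reactant end of the path at ωB97M-V/def2-TZVP//B3LYP-D3(BJ)/def2-SVP in the gas phase. On the height of the climb, the blind forecast of 31.0 kcal/mol for the barrier in electronic energy above the minimum at the reactant end of the path at B3LYP-D3(BJ)/def2-SVP in the gas phase was 3.4 kcal/mol too high. The blind forecast that the path would run in two stages does not hold: the path runs in one stage.

Beyond the transition state, the atoms to check are again O7, C5 and C9: at 99% of the stretch of the path in which the bonds change the electronic energy at B3LYP-D3(BJ)/def2-SVP in the gas phase is 22.5 kcal/mol above the minimum at the reactant end of the path, with O7-C5 at 2.48 Å (bond order 0.07), C5-C9 at 2.71 Å (0.05).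

The point at 99% of that stretch is not the path's end: its energy stands 4.8 kcal/mol above the minimum at the product end of the path. The step carries a 17.7 kcal/mol reaction energy in electronic energy between the minima at the two ends of the path at B3LYP-D3(BJ)/def2-SVP in the gas phase.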